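I start with what the forecaster could see. It had the structures and the bonds that change, and it had the level, the medium and the question. It had no number of the calculation. I stay with that view for now. The drawing comes before anything else: `CC/[N+:5]([O-:7])=[CH:2]/c1ccccc1.OC[C:8]#[CH:9]>>CC[N:5]1[O:7][C:8](CO)=[CH:9][C@@H:2]1c1ccccc1`.

The step drawn here, read from left to right, is a 1,3-dipolar cycloaddition of a nitrone to an alkyne. Partner A is `CC/[N+:5]([O-:7])=[CH:2]/c1ccccc1`, which bears C2, N5 and O7, and partner B is `[CH:9]#[C:8]CO`, which bears C8 and C9.

I read the atoms one by one. C2 carries the phenyl group and a hydrogen. C2 is double-bonded to N5. N5 has the formal plus charge, and it bears the ethyl group and O7. O7 has the formal minus charge. On the other molecule, C8 and C9 are joined by a triple bond. C8 carries the hydroxymethyl group. C9 is the terminal carbon and carries a hydrogen.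

Now the drawn changes. C2-C9 forms. O7-C8 forms. C2-N5 drops to a single bond, and C8-C9 drops to a double bond. The product holds a ring of five atoms: N5, O7, C8, C9 and C2. I commit to that reading and move on.

Next comes the forecaster's reasoning, told as its own. The forecaster thought the phenyl group on C2 would stabilise the dipole and raise the barrier. It judged that the hydroxymethyl group would activate the alkyne only weakly. The forecaster reasoned that alkynes would react more sluggishly than alkenes with this kind of partner. The forecaster concluded that a single figure could be named for the barrier above the complex. For the geometry, the forecaster reasoned that the carbon-carbon bond would have the better orbital match. It expected C2-C9 to be shorter than O7-C8 at the transition state. The forecaster thought both bonds would still be distant from their final lengths. It expected the alkyne to be only modestly bent. The forecaster concluded that the transition state would be central.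

I leave the expectations there and go to the calculation. At the transition state the reacting atoms form a ring of five atoms. The path has a single stage. The saddle point has a single imaginary frequency of 461i cm-1.

I take the carbon-carbon contact now. The optimised structure has a C2-C9 distance of 2.08 Å at the transition state. The forecast of 2.20 Å for C2-C9 proved 0.12 Å too long, which counts as a hit.

The oxygen end is my next stop. Here the structure shows an O7-C8 distance of 2.14 Å. The forecast of 2.35 Å for O7-C8 proved 0.21 Å too long.

For scale I need the finished ring. The path ends with a C2-C9 distance of 1.52 Å at the product end of the path and an O7-C8 distance of 1.37 Å.

How far have the bonds come? The charges are IAO charges and the bond orders are of Wiberg's kind, in the IAO basis, at B3LYP-D3(BJ)/def2-SVP. The bond order of C2-C9 at the transition state, 0.41, is larger than that of O7-C8, 0.31. The bonds already present stand at a C2-N5 bond order of 1.30 at the transition state, a C9-C8 bond order of 2.42 and an N5-O7 bond order of 1.18. C2-C9 has made 41% of its change in bond order, and O7-C8 has made 30% of its change in bond order. The two forming bonds have made 35% of their change in bond order on average. The motion over the barrier is worth a look as well. C2-C9 makes up 66% of the stretching of the two forming bonds in the imaginary mode, and O7-C8 makes up 34% of the stretching of the two forming bonds in the imaginary mode.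

The blind forecast that the transition state would be central does not hold: the saddle point is early.

Charge is the next thing I check. Partner A carries a net charge of 0.01 e on partner A at the transition state, and partner B carries a net charge of -0.01 e on partner B at the transition state. O7 starts with -0.51 e on O7 at the reactant end of the path and then has -0.45 e on O7 at the transition state. C8 starts with -0.03 e on C8 at the reactant end of the path and then has 0.02 e on C8 at the transition state.

That leaves the energies. What follows is electronic energy at ωB97M-V/def2-TZVP on geometries from B3LYP-D3(BJ)/def2-SVP in the gas phase, with each barrier counted from the complex of the two partners, wherever nothing else is named. I take the orbitals to begin with. The gap from the HOMO of partner A to the LUMO of partner B at B3LYP-D3(BJ)/def2-SVP, 6.1 eV, and the gap from the HOMO of partner B to the LUMO of partner A at B3LYP-D3(BJ)/def2-SVP, 6.0 eV, are about the same. Then the cost of bending the two molecules into shape. The electronic distortion energy of partner A at B3LYP-D3(BJ)/def2-SVP in the gas phase, 18.8 kcal/mol, is larger than that of partner B, 11.8 kcal/mol. Against that cost stands an electronic interaction energy of -25.3 kcal/mol between the two distorted partners at the transition state at B3LYP-D3(BJ)/def2-SVP in the gas phase.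

What does the whole step release? The calculation places a reaction energy that comes to -36.6 kcal/mol between the minima at the two ends of the path, in electronic energy at ωB97M-V/def2-TZVP//B3LYP-D3(BJ)/def2-SVP in the gas phase.

What does a surrounding medium do? Going from the gas phase to the SMD (solvation model based on density) continuum model of toluene at B3LYP-D3(BJ)/def2-SVP, in electronic energy, raises the barrier, counted from the separated molecules, by 2.5 kcal/mol. Going from the gas phase to the SMD (solvation model based on density) continuum model of acetonitrile at B3LYP-D3(BJ)/def2-SVP, in electronic energy, raises the barrier, counted from the separated molecules, by 4.2 kcal/mol.

One question remains, and it is the height of the climb in the gas phase. Level after level on the same structures (the saddle point and the minima on both sides, from B3LYP-D3(BJ)/def2-SVP), the barrier in electronic energy above the complex of the two partners in the gas phase reads 21.6 kcal/mol at B3LYP-D3(BJ)/def2-SVP, 25.1 kcal/mol at M06-2X/def2-TZVP, 24.8 kcal/mol at ωB97X-D/6-311+G(d,p), 25.8 kcal/mol at ωB97X-D/def2-TZVP and 23.5 kcal/mol at ωB97M-V/def2-TZVP. The blind forecast of 18.0 kcal/mol for the barrier in electronic energy above the complex of the two partners at ωB97M-V/def2-TZVP//B3LYP-D3(BJ)/def2-SVP in the gas phase proved 5.5 kcal/mol too low.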